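`C[CH2:8][OH:6].FC(F)[C:4](C1OCCO1)=[O:9]>>C[CH:8]=[O:6].FC(F)[C@@H:4](C1OCCO1)[OH:9]`

`C[CH2:8][OH:6].FC(F)[C:4](c1ccco1)=[O:9]>>C[CH:8]=[O:6].FC(F)[C@H:4](c1ccco1)[OH:9]`

As drawn, from left to right, either reaction is an uncatalysed transfer of two hydrogens from an alcohol to a carbonyl group.

One group is swapped between the two drawings, and it is the group on C4. In the 1,3-dioxolan-2-yl member, that group is a saturated ring of five atoms, three carbons and two oxygens, attached through the carbon that stands between the two oxygens. In the 2-furyl member, it is a furan ring of five atoms, four carbons and one oxygen, attached through a carbon next to the ring oxygen.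

Everything else is common to both members. The alcohol is ethanol: C8 carries a methyl group, O6, H8 and one further hydrogen, and O6 carries H6. The other partner is a ketone: C4 is double-bonded to O9 and also carries a difluoromethyl group. Two bonds form, H8-C4 and H6-O9. Two bonds break, H8-C8 and O6-H6. C8-O6 rises to a double bond, and C4-O9 drops to a single bond. The swapped group therefore sits directly on a reacting atom, C4, which gains a bond to the former H8. The products are acetaldehyde and a secondary alcohol, in which C4 carries the former H8, the difluoromethyl group, the ring and O9, with the former H6 on O9.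

One set of geometries, from B3LYP-D3(BJ)/def2-SVP, serves both levels; a gap is called only where it is larger than 1.0 kcal/mol; either member's barrier starts from the separated molecules; electronic energy and the gas phase apply to every barrier here.

For the 1,3-dioxolan-2-yl member the barrier at B3LYP/def2-SVP is 15.6 kcal/mol, for the 2-furyl member it is 25.0 kcal/mol: the 1,3-dioxolan-2-yl member has the lower barrier, by 9.4 kcal/mol.

At B3LYP-D3(BJ)/def2-SVP, the 1,3-dioxolan-2-yl member has a barrier of 9.5 kcal/mol and the 2-furyl member one of 19.9 kcal/mol; the gap is 10.4 kcal/mol, and the lower barrier is the 1,3-dioxolan-2-yl member's.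

Going from B3LYP/def2-SVP to B3LYP-D3(BJ)/def2-SVP, the barrier of the 1,3-dioxolan-2-yl member moves by -6.1 kcal/mol, that of the 2-furyl member by -5.1 kcal/mol; taken as the 2-furyl member's barrier less the 1,3-dioxolan-2-yl member's, the gap is +9.4 kcal/mol at B3LYP/def2-SVP and +10.4 kcal/mol at B3LYP-D3(BJ)/def2-SVP, a move of 1.0 kcal/mol.

Across 251 counted pairs of 227 reactions in this class, a gap moves by 0.6 kcal/mol in the median where a barrier moves by 5.2 kcal/mol (sizes alone), and by 1.2 kcal/mol or less in eight pairs of ten; where the gap is called at B3LYP/def2-SVP, in 145 pairs, the order holds at B3LYP-D3(BJ)/def2-SVP in 110, turns in none and is too close to call in 35; this pair is one of those counted.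

With a further pair of the class in view, carry the gap over from B3LYP/def2-SVP to B3LYP-D3(BJ)/def2-SVP unchanged and allow 1.2 kcal/mol, which covers eight cases of ten; a barrier by itself moves by 5.2 kcal/mol in the median, at least twice as far as a gap (0.6 kcal/mol); none of these numbers says how accurate either level is.

Worked on this pair: a move of 1.0 kcal/mol, within the allowance of 1.2 kcal/mol; the 1,3-dioxolan-2-yl member has the lower barrier at B3LYP/def2-SVP and at B3LYP-D3(BJ)/def2-SVP alike: the order holds.

How often such an estimate holds was counted on some computed cases of the class; for further cases it may hold less often.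

On the same geometries the more reliable ωB97M-V/def2-TZVP gives barriers of 19.8 kcal/mol for the 1,3-dioxolan-2-yl member and 28.5 kcal/mol for the 2-furyl member.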